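The structures of `C[C:4](C)=[CH:5]F.C[C:1](=[O:10])[O:2][OH:9]>>C[C:4]1(C)[C@H:5](F)[O:9]1.C[C:1]([OH:10])=[O:2]` put two methyl groups on C4 and a fluorine and a hydrogen on C5, the two ends of the carbon-carbon double bond. On the other side, O9 carries H9 and is bonded to O2, and O2 sits on C1, which bears a methyl group and the doubly bonded O10. As drawn, C4-O9 forms, C5-O9 forms and H9-O10 forms, while O9-H9 breaks and O9-O2 breaks. C4-C5 drops to a single bond, O2-C1 rises to a double bond and C1-O10 drops to a single bond.

As drawn, from left to right, this step is an epoxidation of an alkene by a peracid (the Prilezhaev reaction).

The forecaster reasoned that the peracid should act as an electrophilic oxygen donor. The height of the barrier would then depend on the electron density of the double bond. The methyl groups on C4 should donate density, and the fluorine on C5 should withdraw it. The forecaster judged that these effects would partly cancel. The barrier should lie a little above what the two methyl groups alone would give. The forecaster argued that two new carbon-oxygen sigma bonds and a new oxygen-hydrogen bond should outweigh the lost oxygen-oxygen bond, peracid oxygen-hydrogen bond and carbon-carbon pi bond. Closing the three-membered ring should take back part of that gain.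

Unless something else is named, barriers are counted from the separated molecules and given in electronic energy, in the gas phase, at ωB97M-V/def2-TZVP//B3LYP-D3(BJ)/def2-SVP. The calculation arrives at a barrier that comes to 22.4 kcal/mol in electronic energy above the separated molecules at ωB97M-V/def2-TZVP//B3LYP-D3(BJ)/def2-SVP in the gas phase. The blind forecast of 15.0 kcal/mol for the barrier in electronic energy above the separated molecules at ωB97M-V/def2-TZVP//B3LYP-D3(BJ)/def2-SVP in the gas phase proved 7.4 kcal/mol too low.

Zero-point energy enters next and gives a barrier that comes to 22.1 kcal/mol in electronic energy with zero-point energy above the separated molecules at ωB97M-V/def2-TZVP//B3LYP-D3(BJ)/def2-SVP in the gas phase. The enthalpy of activation is the enthalpy of the saddle point minus that of the separated molecules: electronic energy plus zero-point and thermal energy plus the pressure-volume term. That quantity stands at a barrier that comes to 22.2 kcal/mol in enthalpy above the separated molecules at ωB97M-V/def2-TZVP//B3LYP-D3(BJ)/def2-SVP in the gas phase. Passing to free energy yields a barrier that comes to 32.9 kcal/mol in free energy (harmonic, 1 atm) above the separated molecules at ωB97M-V/def2-TZVP//B3LYP-D3(BJ)/def2-SVP in the gas phase. Going from electronic energy to free energy (harmonic, 1 atm) at B3LYP-D3(BJ)/def2-SVP in the gas phase raises the barrier, counted from the separated molecules, by 10.5 kcal/mol. The treatment of the low modes leads to a barrier that comes to 34.2 kcal/mol in free energy (low modes after Grimme, 1 atm) above the separated molecules at ωB97M-V/def2-TZVP//B3LYP-D3(BJ)/def2-SVP in the gas phase. A change of standard state leads to a barrier that comes to 31.0 kcal/mol in free energy (harmonic, 1 M) above the separated molecules at ωB97M-V/def2-TZVP//B3LYP-D3(BJ)/def2-SVP in the gas phase. Both changes at once leave a barrier that comes to 32.3 kcal/mol in free energy (low modes after Grimme, 1 M) above the separated molecules at ωB97M-V/def2-TZVP//B3LYP-D3(BJ)/def2-SVP in the gas phase.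

Other functionals and basis sets come next. Level after level on the same structures (the saddle point and the minima on both sides, from B3LYP-D3(BJ)/def2-SVP), the barrier in electronic energy above the separated molecules in the gas phase reads 10.4 kcal/mol at B3LYP-D3(BJ)/def2-SVP, 12.7 kcal/mol at B3LYP-D3(BJ)/def2-TZVP, 23.8 kcal/mol at M06-2X/6-31G(d), 22.4 kcal/mol at ωB97X-D/def2-TZVP and 22.4 kcal/mol at ωB97M-V/def2-TZVP. Staying with one functional, with B3LYP-D3(BJ)/def2-SVP as the reference, B3LYP-D3(BJ)/def2-TZVP//B3LYP-D3(BJ)/def2-SVP gives a barrier, counted from the separated molecules, that is 2.3 kcal/mol higher, in electronic energy in the gas phase. Among the other functionals, with B3LYP-D3(BJ)/def2-SVP as the reference, M06-2X/6-31G(d)//B3LYP-D3(BJ)/def2-SVP gives a barrier, counted from the separated molecules, that is 13.4 kcal/mol higher, in electronic energy in the gas phase. Likewise, with B3LYP-D3(BJ)/def2-SVP as the reference, ωB97X-D/def2-TZVP//B3LYP-D3(BJ)/def2-SVP gives a barrier, counted from the separated molecules, that is 12.0 kcal/mol higher, in electronic energy in the gas phase.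

A continuum medium comes last. Here, at B3LYP-D3(BJ)/def2-SVP, in electronic energy, a conductor-like polarizable continuum model of acetonitrile in place of the gas phase lowers the barrier, counted from the separated molecules, by 2.2 kcal/mol. Next, at B3LYP-D3(BJ)/def2-SVP, in electronic energy, the SMD (solvation model based on density) continuum model of acetonitrile in place of the gas phase lowers the barrier, counted from the separated molecules, by 1.1 kcal/mol. Finally, at B3LYP-D3(BJ)/def2-SVP, in electronic energy, the SMD (solvation model based on density) continuum model of toluene in place of the gas phase moves the barrier, counted from the separated molecules, by 0.1 kcal/mol: the two values count as about the same.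

The step leads on to its products. The path ends with a reaction energy that comes to -61.7 kcal/mol in electronic energy between the minima at the two ends of the path at ωB97M-V/def2-TZVP//B3LYP-D3(BJ)/def2-SVP in the gas phase. The same minima give a reaction energy that comes to -61.7 kcal/mol in electronic energy between the minima at the two ends of the path at B3LYP-D3(BJ)/def2-SVP in the gas phase. The separated molecules give a reaction energy that comes to -57.3 kcal/mol in electronic energy between the separate, relaxed molecules of the two sides at ωB97M-V/def2-TZVP//B3LYP-D3(BJ)/def2-SVP in the gas phase. The blind forecast of -52.0 kcal/mol for the reaction energy in electronic energy between the separate, relaxed molecules of the two sides at ωB97M-V/def2-TZVP//B3LYP-D3(BJ)/def2-SVP in the gas phase proved 5.3 kcal/mol too high.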